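`[CH2:3]=[S+:8][O-:2].C[C:6](C)=[CH:7]C(F)(F)F`

Both reactions start from `[CH2:3]=[S+:8][O-:2]`, in which S8 carries the methylene carbon C3 and the oxygen O2, and from an alkene with a double bond between C6 and C7. C6 bears two methyl groups. C7 bears one hydrogen and the group that varies: trifluoromethyl in `C[C:6](C)=[CH:7]C(F)(F)F`, oxazol-2-yl in `C[C:6](C)=[CH:7]c1ncco1`. The new bonds are C3-C7 and O2-C6, so the varied group stands on an atom that gains a bond, and each product holds a ring of five atoms: C6, O2, S8, C3 and C7.

The forecaster pictured C3 arriving at C7, where it would feel the varied group directly. It reasoned that the oxazol-2-yl ring would conjugate with the alkene and would spread any negative charge gathering on C7. The forecaster thought the trifluoromethyl group would act only inductively, with no pi system to take up that charge. It also expected repulsion from this group beside the forming C3-C7 bond, which should raise the transition state. The forecaster concluded that the oxazol-2-yl member would have the lower barrier, and it guessed a figure for the gap.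

Energies are given in electronic energy at ωB97M-V/def2-TZVP//B3LYP-D3(BJ)/def2-SVP in the gas phase, unless something else is named, and a barrier is counted from the separated molecules. The blind forecast that the oxazol-2-yl member would have the lower barrier does not hold: the barrier in electronic energy above the separated molecules at ωB97M-V/def2-TZVP//B3LYP-D3(BJ)/def2-SVP in the gas phase for the trifluoromethyl member, 17.3 kcal/mol, is lower than that for the oxazol-2-yl member, 18.5 kcal/mol. As for the size of the gap, the blind forecast of 3.0 kcal/mol for the gap by which the oxazol-2-yl member would lie below the other, both barriers taken in electronic energy above the separated molecules at ωB97M-V/def2-TZVP//B3LYP-D3(BJ)/def2-SVP in the gas phase, came out 4.2 kcal/mol too large. In the calculation, the barrier in electronic energy above the separated molecules at ωB97M-V/def2-TZVP//B3LYP-D3(BJ)/def2-SVP in the gas phase of the oxazol-2-yl member lies 1.2 kcal/mol above that of the trifluoromethyl member.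

Two bonds are in question at the transition state: C3-C7, on the atom that bears the varied group, and O2-C6, on the atom with the two methyl groups. The bond orders are of Wiberg's kind, in the IAO basis, at B3LYP-D3(BJ)/def2-SVP. The two members are about the same in the mean share of their change in bond order that the two forming bonds have made, the share of its change in bond order that C3-C7 has made and the share of its change in bond order that O2-C6 has made, all at the transition state. Within the oxazol-2-yl member, C3-C7 and O2-C6 are about equally far along at the transition state of the oxazol-2-yl member. The evenness of the two bonds is expressed by the synchronicity, and the synchronicity at the transition state of the trifluoromethyl member, 0.86, is smaller than that at the transition state of the oxazol-2-yl member, 0.95. On the position of the saddle point along the path, the transition state is early in both members.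

Each step ends in its ring, `CC1(C)OSC[C@@H]1C(F)(F)F` for the trifluoromethyl member and `CC1(C)OSC[C@@H]1c1ncco1` for the oxazol-2-yl member. For the energy of that step, the reaction energy in electronic energy between the separate, relaxed molecules of the two sides at ωB97M-V/def2-TZVP//B3LYP-D3(BJ)/def2-SVP in the gas phase for the oxazol-2-yl member, -36.3 kcal/mol, is higher than that for the trifluoromethyl member, -38.6 kcal/mol. At the level of the geometries themselves, the barrier in electronic energy above the separated molecules at B3LYP-D3(BJ)/def2-SVP in the gas phase for the trifluoromethyl member, 5.9 kcal/mol, is lower than that for the oxazol-2-yl member, 8.6 kcal/mol.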